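Which bonds change in `C[C:6]1=[C:2](c2ccc(Br)cc2)[CH2:5]C[CH2:1]1>>C[C:6]1=[CH:1]C[CH:5]=[C:2]1c1ccc(Br)cc1.[H][H]`, and what barrier does the calculation give for that change?

One bond has to be made, H5-H1, and two have to be broken, H5-C5 and C1-H1. The step drawn here, read from left to right, is a loss of dihydrogen from a five-membered ring (a 1,4-elimination across the ring). The reactant is a five-membered carbon ring with one double bond, C2-C6. C6 bears a methyl group, and C2 bears a para-bromophenyl group. C5 is a methylene attached to C2, C1 is a methylene attached to C6, and one unlabelled methylene links C5 to C1. H5 is bonded to C5 and H1 to C1, the two ring carbons on either side of the double bond. These two hydrogens leave as dihydrogen. The ring product is a cyclopentadiene: C5-C2 rises to a double bond, C6-C1 rises to a double bond, and C2-C6 drops to a single bond. C5 and C1 now each bear one hydrogen.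

Both barriers are electronic energies in the gas phase, counted from the reactant at its lowest located minimum, on geometries from B3LYP-D3(BJ)/def2-SVP. -1.2 kcal/mol: by so much this step's barrier moves from M06-2X/def2-TZVP, 65.8 kcal/mol, to ωB97M-V/def2-TZVP, 64.6 kcal/mol. In its class 266 steps are computed alike, median move -1.1 kcal/mol; eight of ten moves range from -1.7 kcal/mol to -0.9 kcal/mol: this step lies inside that span. For a next step of this class computed alike, add the class's median to its barrier at M06-2X/def2-TZVP and allow 0.6 kcal/mol either way for the barrier at ωB97M-V/def2-TZVP: eight of ten or more of the steps counted came within the allowance. Left as they are, this step's two barriers are 1.2 kcal/mol apart; with the median added the sum reads 64.7 kcal/mol and misses by 0.1 kcal/mol: within the allowance. This step is one of the 266 steps counted.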